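Take the step as drawn and read off what sits on and next to the atoms that react: `CCC[C@@:4]1([N:8](C)C)[N:6]=[N:3]1>>CCC[C:4][N:8](C)C.[N:6]#[N:3]`. The step drawn here, read from left to right, is a loss of dinitrogen from a diazirine to a carbene.

What do you see at C4? Four neighbours, and none of them is a hydrogen. Two are the ring nitrogens, N6 and N3. The third is N8, the nitrogen of a dimethylamino group, which carries two methyl groups and no hydrogen. The fourth is a propyl chain, an unbranched run of three carbons attached through a methylene end.

And what does the ring look like? It has three atoms, C4, N6 and N3, with a double bond drawn between the two nitrogens. Those nitrogens carry nothing beyond the ring: each has its single bond to C4 and the double bond to its partner. C4 is therefore the one ring atom with substituents.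

Which bonds change? Two bonds break, C4-N6 and C4-N3, and the ring is lost with them. No bond to a new partner forms anywhere in the step as drawn. N6-N3, drawn double in the ring, is drawn triple in the small molecule that leaves. What does the other product bear at C4? Two neighbours, the propyl chain and N8, and no ring. The C4-N8 bond is drawn single on both sides of the arrow. The propyl chain and the methyl groups on N8 appear in no bond that changes.

Electronic energies in the gas phase, barriers from the reactant at its lowest located minimum; both levels on geometries from B3LYP-D3(BJ)/def2-SVP. This step's barrier is 21.5 kcal/mol at M06-2X/def2-TZVP and 19.7 kcal/mol at ωB97M-V/def2-TZVP: it moves by -1.8 kcal/mol. Among the 56 steps of its class computed alike the median move is -2.1 kcal/mol; between -2.4 kcal/mol and -1.8 kcal/mol lie eight of ten: this step lies at the upper edge of that span. In eight of ten or more of these steps the class's median, added to the barrier at M06-2X/def2-TZVP, gave the barrier at ωB97M-V/def2-TZVP to within 0.3 kcal/mol: on a next step of the class computed alike allow for that much. On this step itself 21.5 kcal/mol with the median added gives 19.4 kcal/mol, 0.3 kcal/mol from the 19.7 kcal/mol at ωB97M-V/def2-TZVP: within that allowance; without the median added the miss is 1.8 kcal/mol; this step is one of the 56 steps counted.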